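`COC(=O)[C:3](S(C)(=O)=O)=[N+:8]=[N-:5].C[C:7]#[C:2]Br`

What happens, bond by bond and in energy, when the two molecules of the reaction below combine?

The ring of atoms in which the bonds change holds five atoms, C3, N8, N5, C7 and C2, and the reaction as drawn carries these labels: `COC(=O)[C:3](S(C)(=O)=O)=[N+:8]=[N-:5].C[C:7]#[C:2]Br>>COC(=O)[C@:3]1(S(C)(=O)=O)[N:8]=[N:5][C:7](C)=[C:2]1Br`. In the diazo compound, C3 bears the ester group and the methylsulfonyl group and is doubly bonded to N8, which has a formal positive charge; N8 is doubly bonded to N5, the terminal nitrogen, which has a formal negative charge. In the alkyne, C7 bears the methyl group and C2 bears the bromine, with a triple bond between them. As drawn, from left to right, this step is a 1,3-dipolar cycloaddition of a diazo compound to an alkyne.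

Two bonds form, C3-C2 and N5-C7, and they close the ring. As drawn in the product, C3 has four single bonds, C3-N8 is a single bond, N8-N5 is a double bond, C2-C7 is a double bond, and N8 and N5 carry no formal charge. Each substituent stays on its atom.

The account now turns to the calculation. What follows is electronic energy at B3LYP-D3(BJ)/def2-SVP in the gas phase, with each barrier counted from the complex of the two partners, wherever nothing else is named. Further, by bond order is meant the Wiberg bond order in the IAO basis. Along the path, the pairs to watch are C3 with C2 and N5 with C7: the point at 1% of the stretch of the path in which the bonds change has an electronic energy at B3LYP-D3(BJ)/def2-SVP in the gas phase of 19.4 kcal/mol above the complex of the two partners, with 2.64 Å for C3-C2 (bond order 0.06), 2.54 Å for N5-C7 (0.06).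

Where does the transition state lie on this path? 33% of the stretch of the path in which the bonds change lies before the transition state. Early or late is judged here by the bond orders: on average the two forming bonds have come 27% of their way at the transition state (early under 40%, late over 60%), which makes it early; the place on the way, in per cent of the stretch, is a second measure.

How high is the transition state? The climb comes out as a barrier of 27.8 kcal/mol above the complex of the two partners, in electronic energy at B3LYP-D3(BJ)/def2-SVP in the gas phase. Beside it stands a barrier of 30.8 kcal/mol above the complex of the two partners, in electronic energy at ωB97M-V/def2-TZVP//B3LYP-D3(BJ)/def2-SVP in the gas phase.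

Which of the two new bonds, C3-C2 or N5-C7, has come further at the transition state? At the transition state, C3-C2 and N5-C7 are about equally far along.

And along the path, do C3-C2 and N5-C7 change one after the other, or in the same stretch? Along the path C3-C2 and N5-C7 change together. At what point of the stretch is each of them half changed? C3-C2 is half changed at 50% of the stretch of the path in which the bonds change, and N5-C7 is half changed at 53% of that stretch. The path has a single stage.

C3, C2, N5 and C7 are the atoms to look at once more: the point at 73% of the stretch of the path in which the bonds change has an electronic energy at B3LYP-D3(BJ)/def2-SVP in the gas phase of 2.3 kcal/mol above the complex of the two partners, with 1.83 Å for C3-C2 (bond order 0.80), 1.78 Å for N5-C7 (0.78). The point at 73% of that stretch is not the path's end: its energy stands 40.9 kcal/mol above the minimum at the product end of the path. The calculation gives the step a -38.6 kcal/mol reaction energy between the minima at the two ends of the path, in electronic energy at B3LYP-D3(BJ)/def2-SVP in the gas phase.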